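The question asks how high the barrier of one reaction step stands and from which zero that height is counted.

In the nitrile oxide `CCOC(=O)[C:4]#[N+:8][O-:3]`, C4 carries the ethyl ester group and is bonded to N8, which is bonded to O3. In the alkyne `[CH:7]#[C:5]OC`, C5 carries the methoxy group and C7 carries a hydrogen. The reaction as drawn is `CCOC(=O)[C:4]#[N+:8][O-:3].CO[C:5]#[CH:7]>>CCOC(=O)[c:4]1[n:8][o:3][cH:7][c:5]1OC`. The step drawn here, read from left to right, is a 1,3-dipolar cycloaddition of a nitrile oxide to an alkyne. The two new bonds are C4-C5 and O3-C7, and they close a five-membered ring in the product.

From the structures one would expect the ester on C4 and the methoxy group on C5 to suit each other electronically. The forecaster expected nitrile oxide additions to activated partners to be intrinsically fast. The forecaster reasoned that joining C4 to the methoxy-bearing C5 was the mismatched orientation. It reasoned that this mismatch and a slight twist of the ester would push the barrier up. The forecaster reasoned that trading two pi bonds for two sigma bonds and an aromatic ring would make the step strongly downhill. It expected the methoxy group to temper this slightly.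

As a convention, unless something else is named, an energy here is an electronic energy at ωB97M-V/def2-TZVP on geometries from B3LYP-D3(BJ)/def2-SVP in the gas phase, and a barrier is counted from the separated molecules. The calculation finds a barrier of 16.2 kcal/mol in electronic energy above the separated molecules at ωB97M-V/def2-TZVP//B3LYP-D3(BJ)/def2-SVP in the gas phase. The blind forecast of 13.0 kcal/mol for the barrier in electronic energy above the separated molecules at ωB97M-V/def2-TZVP//B3LYP-D3(BJ)/def2-SVP in the gas phase was 3.2 kcal/mol too low.

The next kind of energy yields a barrier of 16.5 kcal/mol in electronic energy with zero-point energy above the separated molecules at ωB97M-V/def2-TZVP//B3LYP-D3(BJ)/def2-SVP in the gas phase. The enthalpy of activation is the heat content of the transition state minus that of the reactants, which is the electronic energy with zero-point and thermal energy included. For enthalpy the value is a barrier of 16.2 kcal/mol in enthalpy above the separated molecules at ωB97M-V/def2-TZVP//B3LYP-D3(BJ)/def2-SVP in the gas phase. The step to free energy brings a barrier of 28.1 kcal/mol in free energy (harmonic, 1 atm) above the separated molecules at ωB97M-V/def2-TZVP//B3LYP-D3(BJ)/def2-SVP in the gas phase. Treating the low modes differently gives a barrier of 29.1 kcal/mol in free energy (low modes after Grimme, 1 atm) above the separated molecules at ωB97M-V/def2-TZVP//B3LYP-D3(BJ)/def2-SVP in the gas phase. Moving the standard state gives a barrier of 26.2 kcal/mol in free energy (harmonic, 1 M) above the separated molecules at ωB97M-V/def2-TZVP//B3LYP-D3(BJ)/def2-SVP in the gas phase. Both changes at once give a barrier of 27.2 kcal/mol in free energy (low modes after Grimme, 1 M) above the separated molecules at ωB97M-V/def2-TZVP//B3LYP-D3(BJ)/def2-SVP in the gas phase.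

Up to here the count has started from the separated molecules. The two partners also form a complex, the minimum at the reactant end of the path. From that complex the calculation has a barrier of 20.0 kcal/mol in electronic energy above the complex of the two partners at ωB97M-V/def2-TZVP//B3LYP-D3(BJ)/def2-SVP in the gas phase. The same zero carries a barrier of 21.2 kcal/mol in free energy (low modes after Grimme, 1 M) above the complex of the two partners at ωB97M-V/def2-TZVP//B3LYP-D3(BJ)/def2-SVP in the gas phase. Counted from the complex of the two partners the barrier in electronic energy at B3LYP-D3(BJ)/def2-SVP in the gas phase is 5.5 kcal/mol higher than counted from the separated molecules. The depth of the complex is no sharp number here: in a double-zeta basis close partners borrow each other's basis functions, and that lowers both the complex and the transition state by a few kcal/mol against the separated molecules.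

The path ends with a reaction energy in electronic energy between the minima at the two ends of the path at ωB97M-V/def2-TZVP//B3LYP-D3(BJ)/def2-SVP in the gas phase that comes to -84.2 kcal/mol. The same path has a reaction energy in electronic energy between the minima at the two ends of the path at B3LYP-D3(BJ)/def2-SVP in the gas phase that comes to -78.7 kcal/mol. The two sides have a reaction energy in electronic energy between the separate, relaxed molecules of the two sides at ωB97M-V/def2-TZVP//B3LYP-D3(BJ)/def2-SVP in the gas phase that comes to -88.6 kcal/mol. The blind forecast of -66.0 kcal/mol for the reaction energy in electronic energy between the separate, relaxed molecules of the two sides at ωB97M-V/def2-TZVP//B3LYP-D3(BJ)/def2-SVP in the gas phase was 22.6 kcal/mol too high.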